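`C[C:7](C[C@H](c1ccccc1)c1cc2ccccc2oc1=O)=[O:6].[IrH+:4]<-1<-2<-3<-4<-5([N:3](CC[NH2:1]5)S(=O)(=O)c5ccc(C)cc5)<-[c-]5(C)[c]4([c]1([c]2([c]53C)C)C)C`

Next to the metal Ir4 sit the hydride H4 and the nitrogens N1 and N3, beside a ring of five carbons that each carry a methyl group. N1 carries the hydrogen H1, N3 carries the sulfonyl group, and the two nitrogens close a five-membered ring with Ir4 and the two carbons between them. The partner is a methyl ketone, its carbonyl C7-O6 standing at the end of a chain that bears a phenyl ring and a coumarin. The step reads: `C[C:7](C[C@H](c1ccccc1)c1cc2ccccc2oc1=O)=[O:6].[IrH+:4]<-1<-2<-3<-4<-5([N:3](CC[NH2:1]5)S(=O)(=O)c5ccc(C)cc5)<-[c-]5(C)[c]4([c]1([c]2([c]53C)C)C)C>>C[C@@H:7](C[C@H](c1ccccc1)c1cc2ccccc2oc1=O)[OH:6].[Ir+:4]1<-2<-3<-4<-5([N:3](CC[NH:1]1)S(=O)(c1ccc(C)cc1)=O)<-[c]1([c]5(C)[c]2([c]4(C)[c-]13C)C)C`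

In the starting complex Ir4 holds pentamethylcyclopentadienyl and a tosylated ethylenediamine. What happens here is the reduction of a carbonyl group by an iridium hydride and the amine bound beside it. As drawn, C7-H4 and O6-H1 form, and Ir4-H4 and N1-H1 break. The origin of energies and geometries is a neural network potential named OrbMol v2. The charges drawn on the metal and on its ring cancel, and the complex is neutral. The two molecules make up a single complex at the start and at the end.

The forecaster had the drawing, the kind of step, the method and a note on the starting form, but no number. The forecaster reasoned that the methylated ring pushed electron density onto iridium and made the hydride fairly strong, while the tosyl group drew density away, readying the amido nitrogen N3 to donate its lone pair to the electron-poor metal (a mistake, since the tosyl group makes N3 a poorer donor) and making the proton on N1 somewhat more acidic. It pictured a concerted but asynchronous transfer through a six-membered ring, with the hydride moving well ahead of the proton. It judged that the plain methyl ketone, neither conjugated nor strongly activated, offered a carbon of only modest electrophilicity, which pointed to a barrier of middling height. It reasoned that a hydrogen bond from N1-H1 probably held the ketone at the start, and that although part of that hold had to be given up, the cyclic saddle point kept the oxygen attached, while the side chain added little strain and its contacts with the ring methyls might even help. The hydrogenation itself looked favourable, yet making the unsaturated metal fragment seemed to cost about as much, and a hydrogen bond from the new alcohol to the amido nitrogen or sulfonyl group offset part of that, leaving the step slightly uphill. At the transition state it pictured the hydride well on its way to C7, with Ir4-H4 stretched only modestly.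

OrbMol v2 aims to copy ωB97M-V/def2-TZVPD; a small network taught at this level on like steps corrected the electronic energies. Zero-point energy is missing from the electronic energies, and a hydrogen moves in this step. Gas-phase electronic energy is meant, measured from the starting form. The path opens with a climb of 22.0 kcal/mol to the saddle point. The barrier is counted from a single conformer and arrangement of the partners, and a lower one may exist. For the barrier the forecast stood at 10.0 kcal/mol, 12.0 kcal/mol too low. The step ends 6.3 kcal/mol above its start, which leaves 15.7 kcal/mol for the reverse step. The guess for end minus start, 3.0 kcal/mol, proved 3.3 kcal/mol too low.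

At the saddle point the hydride lies nearer to carbon than to the metal but still bridges both, and the proton is on the move. C7-H4 is 1.24 Å at the transition state and 1.10 Å in the second minimum. For C7-H4 at the saddle the forecast came to 1.50 Å, 0.26 Å too long. Ir4-H4 passes from 1.59 Å in the first minimum to 1.91 Å at the transition state. The forecast of 1.72 Å for Ir4-H4 at the saddle point came out 0.19 Å too short. The angle Ir4-H4-C7 measures 153° in the transition state. In the first minimum N1-H1 is 1.02 Å, at the transition state 1.17 Å. The angle N1-H1-O6 measures 165° at the transition state. No length is given for O6-H1 at the saddle point, where the method is less certain. In the second minimum O6-H1 stands at 0.97 Å. O6-C7 is 1.21 Å in the first minimum, 1.33 Å in the transition state and 1.42 Å in the second minimum. In the first minimum Ir4-N1 is 2.15 Å, at the transition state 2.09 Å, in the second minimum 1.94 Å. Ir4-N3 passes from 2.15 Å in the first minimum to 2.09 Å at the transition state and to 2.06 Å in the second minimum.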